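How high is the barrier of this step, when one saddle point can be quoted with several different numbers?

Let us take it slowly, and begin with what sits on the reacting atoms in `CC(C)/[CH:6]=[S+:7]/[O-:8].C[C:1](C)=[CH:5]CC#N>>CC(C)[C@@H:6]1[S:7][O:8][C@@H:5](CC#N)[C:1]1(C)C`. C6 carries an isopropyl group and one hydrogen, and it is double-bonded to S7, which in turn holds O8. The formal charges are plus on sulfur and minus on oxygen. On the alkene, C1 carries two methyl groups, while C5 carries one hydrogen and a cyanomethyl chain. Bonds C6-C1 and O8-C5 form, so a ring of five atoms closes, with sulfur and oxygen as neighbours in it. C6-S7 and C1-C5 each drop to a single bond.

As drawn, from left to right, this step is a 1,3-dipolar cycloaddition of a sulfine (a thiocarbonyl oxide) to an alkene.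

Before any energy, what would one expect from these structures? The forecaster pictured the two methyl groups on C1 and the isopropyl group on C6 meeting at the new bond C6-C1. It reasoned that a trisubstituted alkene should be a slower partner than a terminal one. It thought that building a quaternary carbon should cost energy at the transition state. The forecaster concluded that the barrier should stand above that of an alkene with fewer substituents. The forecaster argued that two strong new single bonds should replace a weak carbon-sulfur pi bond and an ordinary carbon-carbon pi bond. It reasoned that the ring itself and the substituents on neighbouring ring carbons should give back part of that gain; it judged the sulfur-oxygen single bond to be not especially strong. The forecaster expected the step to release energy on balance.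

Now for the energies, and one convention comes first: unless something else is named, an energy here is an electronic energy at ωB97M-V/def2-TZVP on geometries from B3LYP-D3(BJ)/def2-SVP in the gas phase, and a barrier is counted from the separated molecules. For this saddle point the calculation gives a barrier of 20.2 kcal/mol in electronic energy above the separated molecules at ωB97M-V/def2-TZVP//B3LYP-D3(BJ)/def2-SVP in the gas phase. The blind forecast of 21.0 kcal/mol for the barrier in electronic energy above the separated molecules at ωB97M-V/def2-TZVP//B3LYP-D3(BJ)/def2-SVP in the gas phase lies 0.8 kcal/mol over the calculated value and counts as a hit.

Your question concerns the numbers that stand beside this one. Here the structures stay as they are, and the level of theory is what changes. Keeping the structures of the saddle point and of the minima on both sides as B3LYP-D3(BJ)/def2-SVP gave them, the barrier in electronic energy above the separated molecules in the gas phase is 7.9 kcal/mol at B3LYP-D3(BJ)/def2-SVP, 8.0 kcal/mol at PBE0-D3(BJ)/def2-SVP, 17.7 kcal/mol at PBE0-D3(BJ)/def2-TZVP, 13.3 kcal/mol at ωB97X-D/def2-SVP and 20.2 kcal/mol at ωB97M-V/def2-TZVP.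

Now take those entries one at a time, each beside the level that supplied the geometries. Set against B3LYP-D3(BJ)/def2-SVP, PBE0-D3(BJ)/def2-SVP//B3LYP-D3(BJ)/def2-SVP moves the barrier, counted from the separated molecules, by 0.1 kcal/mol, which counts as about the same, both in electronic energy in the gas phase. Next comes the same kind of comparison for a second entry: set against B3LYP-D3(BJ)/def2-SVP, PBE0-D3(BJ)/def2-TZVP//B3LYP-D3(BJ)/def2-SVP raises the barrier, counted from the separated molecules, by 9.8 kcal/mol, both in electronic energy in the gas phase. The third comparison runs likewise: set against B3LYP-D3(BJ)/def2-SVP, ωB97X-D/def2-SVP//B3LYP-D3(BJ)/def2-SVP raises the barrier, counted from the separated molecules, by 5.4 kcal/mol, both in electronic energy in the gas phase.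

Where does the step lead once the ring has closed? The path ends with a reaction energy in electronic energy between the minima at the two ends of the path at ωB97M-V/def2-TZVP//B3LYP-D3(BJ)/def2-SVP in the gas phase that comes to -24.5 kcal/mol. The geometry's own level yields a reaction energy in electronic energy between the minima at the two ends of the path at B3LYP-D3(BJ)/def2-SVP in the gas phase that comes to -29.3 kcal/mol. The calculation also has a reaction energy in electronic energy between the separate, relaxed molecules of the two sides at ωB97M-V/def2-TZVP//B3LYP-D3(BJ)/def2-SVP in the gas phase that comes to -33.6 kcal/mol. On the energy of the step as a whole, the blind forecast of -28.0 kcal/mol for the reaction energy in electronic energy between the separate, relaxed molecules of the two sides at ωB97M-V/def2-TZVP//B3LYP-D3(BJ)/def2-SVP in the gas phase lies 5.6 kcal/mol over the calculated value.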